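The bonds to be made in `CC[C:2]#[N+:7][CH2-:9].Cl[C:5]#[CH:4]>>CC[C:2]1=[N:7][CH2:9][CH:4]=[C:5]1Cl` are C2-C5 and C9-C4, and no bond is drawn as breaking. In `[CH2-:9][N+:7]#[C:2]CC`, C2 carries the ethyl group and a triple bond to N7, which bears the positive charge, and N7 is joined to C9, the methylene end with the negative charge. In `[CH:4]#[C:5]Cl`, C5 carries the chlorine and C4 a hydrogen, and these two carbons share a triple bond. C2 thus meets the chlorine-bearing carbon C5, and C9 meets C4. The two new bonds close the five-membered ring of `CC[C:2]1=[N:7][CH2:9][CH:4]=[C:5]1Cl`, built from C2, N7, C9, C4 and C5; in it C5-C4 is a double bond, the carbon-nitrogen triple bond at C2 has become a double bond as well, and both formal charges are gone. The step drawn here, read from left to right, is a 1,3-dipolar cycloaddition of a nitrile ylide to an alkyne.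

The saddle point of this step and the minima on both sides were optimised at B3LYP-D3(BJ)/def2-SVP; each other level named below is a single point on those geometries. How high is the barrier at the level of the geometry, and how far does the number differ when the energy of the same structures is taken at other levels? And what becomes of the reaction energy? The setting, unless another is named: electronic energy, B3LYP-D3(BJ)/def2-SVP, the gas phase, with a barrier measured from the separated molecules.

Two of the other levels differ from the geometry's own level in basis set alone. In electronic energy in the gas phase, the change from B3LYP-D3(BJ)/def2-SVP to B3LYP-D3(BJ)/6-31G(d)//B3LYP-D3(BJ)/def2-SVP lowers the barrier, counted from the separated molecules, by 1.2 kcal/mol. For the second of them, in electronic energy in the gas phase, the change from B3LYP-D3(BJ)/def2-SVP to B3LYP-D3(BJ)/def2-TZVP//B3LYP-D3(BJ)/def2-SVP raises the barrier, counted from the separated molecules, by 1.5 kcal/mol. Three further levels change the density functional and the basis set together. Taking them in turn, in electronic energy in the gas phase, the change from B3LYP-D3(BJ)/def2-SVP to M06-2X/6-31G(d)//B3LYP-D3(BJ)/def2-SVP moves the barrier, counted from the separated molecules, by 0.8 kcal/mol: the two values count as about the same. For the next one, in electronic energy in the gas phase, the change from B3LYP-D3(BJ)/def2-SVP to PBE0-D3(BJ)/def2-TZVP//B3LYP-D3(BJ)/def2-SVP moves the barrier, counted from the separated molecules, by 0.6 kcal/mol: the two values count as about the same. For the third, in electronic energy in the gas phase, the change from B3LYP-D3(BJ)/def2-SVP to ωB97M-V/def2-TZVP//B3LYP-D3(BJ)/def2-SVP raises the barrier, counted from the separated molecules, by 2.8 kcal/mol.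

Now the barriers themselves, in the same order of levels. On the geometries optimised at B3LYP-D3(BJ)/def2-SVP, the saddle point's and those of the minima on both sides, the barrier in electronic energy above the separated molecules in the gas phase comes to 3.9 kcal/mol at B3LYP-D3(BJ)/def2-SVP, 2.7 kcal/mol at B3LYP-D3(BJ)/6-31G(d), 5.4 kcal/mol at B3LYP-D3(BJ)/def2-TZVP, 4.7 kcal/mol at M06-2X/6-31G(d), 4.5 kcal/mol at PBE0-D3(BJ)/def2-TZVP and 6.7 kcal/mol at ωB97M-V/def2-TZVP.

The reaction energies come in the same order. The calculation assigns the step a -101.3 kcal/mol reaction energy at B3LYP-D3(BJ)/def2-SVP in the gas phase, in electronic energy, between the separate, relaxed molecules of the two sides. The two changes of basis set come to a -106.3 kcal/mol reaction energy at B3LYP-D3(BJ)/6-31G(d)//B3LYP-D3(BJ)/def2-SVP in the gas phase, in electronic energy, between the separate, relaxed molecules of the two sides and a -96.0 kcal/mol reaction energy at B3LYP-D3(BJ)/def2-TZVP//B3LYP-D3(BJ)/def2-SVP in the gas phase, in electronic energy, between the separate, relaxed molecules of the two sides. Of the three remaining levels, the first assigns the step a -108.7 kcal/mol reaction energy at M06-2X/6-31G(d)//B3LYP-D3(BJ)/def2-SVP in the gas phase, in electronic energy, between the separate, relaxed molecules of the two sides. The second comes to a -107.7 kcal/mol reaction energy at PBE0-D3(BJ)/def2-TZVP//B3LYP-D3(BJ)/def2-SVP in the gas phase, in electronic energy, between the separate, relaxed molecules of the two sides. The third brings a -104.7 kcal/mol reaction energy at ωB97M-V/def2-TZVP//B3LYP-D3(BJ)/def2-SVP in the gas phase, in electronic energy, between the separate, relaxed molecules of the two sides.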